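`c1ccc(Cc2onc3c2[C:5](=[O:1])CCC3)cc1.[RuH2:3]<-1<-2(<-[C-]#[O+])<-[NH:6](CC[P]1(C(C)C)C(C)C)CC[P]2(C(C)C)C(C)C`

Take the organic partner first: a ketone, with C5 bonded to O1 in a six-membered ring, and that ring fused to a five-membered ring carrying a benzyl group. It meets a ruthenium hydride complex in this step: `c1ccc(Cc2onc3c2[C:5](=[O:1])CCC3)cc1.[RuH2:3]<-1<-2(<-[C-]#[O+])<-[NH:6](CC[P]1(C(C)C)C(C)C)CC[P]2(C(C)C)C(C)C>>c1ccc(Cc2onc3c2[C@@H:5]([O-:1])CCC3)cc1.[RuH+:3]<-1<-2(<-[C-]#[O+])<-[P](C(C)C)(C(C)C)CC[NH:6]2CC[P]1(C(C)C)C(C)C`. The step is a hydride transfer from ruthenium to a carbonyl carbon, which gives an ion pair. At the start the two molecules lie together as a single complex. Both geometries and energies come from OrbMol v2, a neural network potential. The ligands of Ru3 at the start include carbon monoxide and an amine pincer with two diisopropylphosphino arms, along with H3 and a further hydride. The amine nitrogen N6 carries H6. By the drawing, C5-H3 forms while Ru3-H3 breaks.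

The forecaster saw the drawing, the kind of step, the method and a note on the starting form, but no number. The forecaster reasoned that H3 lay across the metal from the other hydride, and that this placing left each hydride weakening the other and H3 eager to leave. It judged the phosphine arms too bulky to let the ketone attach to the metal first, and it expected the hydride to reach C5 from outside the coordination sphere. It expected H6 on N6 to hold O1 by a hydrogen bond that strengthened as negative charge gathered on O1, lowering the saddle point. It reasoned that the electron-poor fused ring activated C5 and helped spread the charge, at some cost in conjugation as C5 puckered. It judged that charge separation in the gas phase cost energy, yet the ions stayed in contact, which pointed to a mildly uphill step and a low barrier lying above the ion pair. Because the hydride donor was strong, it expected a saddle point early to central, with Ru3-H3 stretched only a little and C5-H3 still long.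

OrbMol v2 approximates ωB97M-V/def2-TZVPD; a small network taught at this level on similar steps corrected its electronic energies. Zero-point energy is missing from the electronic energies, and a hydrogen moves in this step. The scale is gas-phase electronic energy, from the first minimum. The path crosses a saddle point 11.1 kcal/mol above the start. Only one starting conformer and arrangement of the partners was followed. The end lies 8.8 kcal/mol above the start, which leaves an activation barrier of 2.3 kcal/mol for the way back. One barrier of the step, forward or back, is near the error of the method. On the barrier the forecaster said 9.0 kcal/mol, which is 2.1 kcal/mol too low. For end minus start the guess was 5.0 kcal/mol, 3.8 kcal/mol too low. The step ends at an ion pair, in which O1 is held by H6 on N6. The drawing omits it, but at the end H3 is still held by Ru3 as well. C5-H3 is 1.55 Å at the transition state, and for C5-H3 in the transition structure the guess stood at 1.60 Å, 0.05 Å too long. Ru3-H3 comes to 1.77 Å in the transition state, and the guess of 1.87 Å for Ru3-H3 at the saddle point was 0.10 Å too long. At the transition state O1···H6 measures 1.85 Å, and N6-H6 measures 1.03 Å at the saddle. O1-C5 reads 1.26 Å at the saddle point, and Ru3-N6 is 2.18 Å in the transition state. At the saddle point the angle Ru3-H3-C5 comes to 145°, and at the transition state the angle N6-H6-O1 comes to 156°. No bond lengths are given for the start and the end, as too few were checked.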